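One partner, `CCOc1cccc[n:4]1`, has a six-membered ring with one ring nitrogen and an ethoxy group. N4 is that ring nitrogen, and the ethoxy group sits on the ring carbon next to it. The other partner, `C1C[CH:1]([Br:3])C1`, is a four-membered carbon ring carrying a bromine. C1 is the ring carbon that bears Br3 and one hydrogen. Drawn in full, the step is `CCOc1cccc[n:4]1.C1C[CH:1]([Br:3])C1>>CCOc1cccc[n+:4]1[CH:1]1CCC1.[Br-:3]`. As drawn, from left to right, this step is a Menshutkin-type alkylation of an azine at nitrogen by an alkyl halide. N4-C1 forms and C1-Br3 breaks, so two neutral partners give a cation and a bromide anion.

The forecaster reasoned that the ethoxy group next to N4 would hamper attack at that nitrogen. It reasoned that C1 should resist flattening inside its ring. The forecaster judged that both partners would work against an easy passage. The forecaster reasoned that a nucleophile of moderate strength and a reluctant electrophile should put the transition state late. Loss of Br3 was expected to run ahead of the bond to N4, so C1-Br3 should change before N4-C1. The forecaster pictured a single passage through one transition state, with no intermediate.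

For the energies that come next, barriers are counted from the complex of the two partners; unless something else is named they are given in electronic energy, in a conductor-like polarizable continuum model of acetonitrile, at B3LYP-D3(BJ)/ma-def2-SVP (with p functions on hydrogen); the geometries were optimised in that medium too. The bond orders are of Wiberg's kind, in the IAO basis.

Begin with the distances from C1 to N4 and to Br3: at 3% of the stretch of the path in which the bonds change the electronic energy at B3LYP-D3(BJ)/ma-def2-SVP (with p functions on hydrogen) in a conductor-like polarizable continuum model of acetonitrile is 10.2 kcal/mol above the complex of the two partners, with N4-C1 at 2.83 Å (bond order 0.02), C1-Br3 at 2.18 Å (0.83).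

Where does the transition state lie on this stretch? The transition state comes at 44% of the stretch of the path in which the bonds change.

How high does that saddle point stand? The calculation gives a 26.0 kcal/mol barrier in electronic energy above the complex of the two partners at ωB97M-V/def2-TZVP//B3LYP-D3(BJ)/ma-def2-SVP (with p functions on hydrogen) in a conductor-like polarizable continuum model of acetonitrile. Beside it stands a 21.4 kcal/mol barrier in electronic energy above the complex of the two partners at B3LYP-D3(BJ)/ma-def2-SVP (with p functions on hydrogen) in a conductor-like polarizable continuum model of acetonitrile. The blind forecast of 31.0 kcal/mol for the barrier in electronic energy above the complex of the two partners at B3LYP-D3(BJ)/ma-def2-SVP (with p functions on hydrogen) in a conductor-like polarizable continuum model of acetonitrile came out 9.6 kcal/mol too high.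

As to the position of the saddle point, the blind forecast that the transition state would be late does not hold: judged by how far the bond changes have come at the transition state, 42% on average (under 40% early, over 60% late), the transition state is central; the per cent of the stretch says where it lies on the way, which is another measure.

Do C1-Br3 and N4-C1 change together or one after the other? The blind forecast that C1-Br3 would change before N4-C1 along the path holds: along the path C1-Br3 changes before N4-C1. In the computed path, C1-Br3 is half changed at 37% of the stretch of the path in which the bonds change, and N4-C1 is half changed at 64% of that stretch. The blind forecast that the path would run in one stage holds: along the path the bonds change in one stage.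

Now take N4-C1 and C1-Br3 once more: at 51% of the stretch of the path in which the bonds change the electronic energy at B3LYP-D3(BJ)/ma-def2-SVP (with p functions on hydrogen) in a conductor-like polarizable continuum model of acetonitrile is 20.8 kcal/mol above the complex of the two partners, with N4-C1 at 2.29 Å (bond order 0.30), C1-Br3 at 2.74 Å (0.28). At 51% of that stretch the path is not yet at its end: the energy there lies 39.7 kcal/mol above the minimum at the product end of the path. The optimised minima yield a reaction energy in electronic energy between the minima at the two ends of the path at B3LYP-D3(BJ)/ma-def2-SVP (with p functions on hydrogen) in a conductor-like polarizable continuum model of acetonitrile that comes to -18.9 kcal/mol.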